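`C=[C:4](/[C:8](N)=[CH:5]\C)[N:1](C)N`

N1-C5 forms and C8-C5 drops to a single bond in this reaction: `C=[C:4](/[C:8](N)=[CH:5]\C)[N:1](C)N>>C=[C:4]1[C-:8](N)[C@H:5](C)[N@@+:1]1(C)N`. The steps of one class all share one pattern of changing bonds between the same elements; in this step a carbon-nitrogen bond forms and a carbon-carbon double bond becomes a single bond; the members are steps that start from one molecule, taken from a public data set and computed anew. In the steps of one class the same bonds change and the same ones share an atom; the members have at most 10 non-hydrogen atoms.

The reactant is one neutral open-chain molecule, a diene whose two double bonds are joined through C4 and C8. One double bond runs from C4 to a methylene end, and the other is C8-C5. C4 is an inner carbon of the diene and carries N1, a neutral nitrogen with three bonds. Besides C4, N1 bears a methyl group and an amino group, and the second of these gives the molecule a nitrogen-nitrogen bond. C8, the other inner carbon, carries an amino group of its own. C5 stands at the end of the diene and carries one hydrogen and a methyl group, drawn on the same side of C8-C5 as C4. The chain from N1 through C4 and C8 to C5 links the two atoms that become bonded.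

The product holds a four-membered ring of N1, C5, C8 and C4, with an exocyclic methylene group on C4. N1 now carries a formal positive charge, and C8 bears a formal negative charge. C5 is now a saturated carbon, and both C5 and N1 are drawn as stereocentres.

In this class one molecule passes through the saddle point; its barriers here are measured from the minimum at the reactant end of the path, at B3LYP-D3(BJ)/def2-SVP, on that level's own geometries and harmonic frequencies, the gas ideal at 1 atm, 298.15 K. To reach a free energy of activation the electronic barrier is corrected for zero-point energy, for thermal enthalpy and, through minus the temperature times its change, for entropy. For this step the calculation gives 69.6 kcal/mol in electronic energy and 69.3 kcal/mol in free energy: its correction is -0.3 kcal/mol. -1.3 kcal/mol is the median correction over 77 of the class's steps, and -2.6 kcal/mol to 0.0 kcal/mol holds four in five of them; the step told here lies inside that range. A margin of 1.3 kcal/mol around the electronic barrier less 1.3 kcal/mol took in at least four in five of these steps: keep it for a further step. The rule's answer for this step is 68.3 kcal/mol, the calculated barrier 69.3 kcal/mol; they part by 1.0 kcal/mol: inside the margin.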